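`C[C:1](=[O:3])[CH:7]=[C:9]=[O:8].c1coc([C:10]#[CH:4])c1>>C[c:1]1[o:3][cH:4][c:10](-c2ccco2)[c:9](=[O:8])[cH:7]1`

`C[C:1](=[O:3])[CH:7]=[C:9]=[O:8].Brc1ccc([C:10]#[CH:4])cc1>>C[c:1]1[o:3][cH:4][c:10](-c2ccc(Br)cc2)[c:9](=[O:8])[cH:7]1`

The two reactions drawn here belong to one class: read from left to right, each is a [4+2] cycloaddition of an alpha-oxoketene with an alkyne to a 4H-pyran-4-one.

Same in the 2-furyl member and the 4-bromophenyl member: the alpha-oxoketene and every reacting atom. Going through its labels, a methyl group sits on C1, C1 carries the carbonyl oxygen O3, and a single bond joins C1 to C7, which bears one hydrogen. C7 is double-bonded to the central ketene carbon C9, and C9 is double-bonded to O8. The other partner in both is a terminal alkyne: C4 carries the hydrogen, C10 carries the group, and a triple bond joins them.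

Two bonds form, O3-C4 and C9-C10, and no bond breaks. The four ketene atoms O3, C1, C7 and C9 are joined to the two alkyne carbons, so a six-membered ring closes. In the same step, O3-C1 drops to a single bond, C1-C7 rises to a double bond, C7-C9 drops to a single bond, and C4-C10 goes from triple to double.

The one change is the group on C10: a 2-furyl ring in one member, a 4-bromophenyl ring in the other. Each is attached through a ring carbon directly to C10, a reacting atom that gains a bond. In the 4-bromophenyl member, the bromine sits on the ring carbon para to that attachment.

Each product is a pyranone with the ring O3, C1, C7, C9, C10, C4. It has the methyl group on C1, O8 as the carbonyl oxygen on C9, hydrogens on C7 and C4, and the varied group on C10.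

Both levels use one set of geometries, optimised at B3LYP-D3(BJ)/def2-SVP; a gap is called only where it is larger than 1.0 kcal/mol; the two barriers have the same kind of zero: the separated molecules; the barriers are given in electronic energy, in the gas phase.

The barriers at B3LYP/def2-SVP are 22.7 kcal/mol for the 2-furyl member and 23.8 kcal/mol for the 4-bromophenyl member; the gap is 1.1 kcal/mol, and the lower barrier is the 2-furyl member's.

At B3LYP-D3(BJ)/def2-SVP the calculation gives 16.3 kcal/mol for the 2-furyl member and 16.9 kcal/mol for the 4-bromophenyl member: the two lie 0.6 kcal/mol apart, too close to call.

Going from B3LYP/def2-SVP to B3LYP-D3(BJ)/def2-SVP, the barrier of the 2-furyl member moves by -6.4 kcal/mol, that of the 4-bromophenyl member by -6.9 kcal/mol; the 4-bromophenyl member's barrier less the 2-furyl member's makes a gap of +1.1 kcal/mol before the change and of +0.6 kcal/mol after, a move of 0.5 kcal/mol.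

Over 299 counted pairs, made of 216 reactions of this class, by size, the median move is 5.7 kcal/mol for a barrier and 0.3 kcal/mol for a gap, and eight gaps of ten move by 0.6 kcal/mol or less; 177 of the pairs have a gap that is called at B3LYP/def2-SVP: at B3LYP-D3(BJ)/def2-SVP the order is kept in 172 of these, turned round in none and too close to call in 5; the count takes in this pair too.

Turning to a further pair of the class, carry the gap over from B3LYP/def2-SVP to B3LYP-D3(BJ)/def2-SVP unchanged and allow 0.6 kcal/mol, which covers eight cases of ten; a single barrier is another matter: its median move, 5.7 kcal/mol, is at least twice the gap's, 0.3 kcal/mol; what is counted is what the change of level does to a pair's gap, not the error of either level.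

For this pair the gap's move is 0.5 kcal/mol: within the 0.6 kcal/mol that covers eight cases of ten; and the order that is called at B3LYP/def2-SVP cannot be called at B3LYP-D3(BJ)/def2-SVP.

How often such an estimate holds was counted on some computed cases of the class; for further cases it may hold less often.

B3LYP-D3(BJ)/def2-SVP puts the barriers too low: on the same geometries ωB97M-V/def2-TZVP gives 24.0 kcal/mol for the 2-furyl member and 25.0 kcal/mol for the 4-bromophenyl member.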